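Start with the bonds you have to make and break, and read their atom labels off the step as drawn: `C[C:6](Cl)=[C:7]=O.CC(C)[CH:1]=[C:2]=O>>CC(C)[C@H:1]1[C:7](=O)[C@@:6](C)(Cl)[C:2]1=O`.

As drawn, from left to right, this step is a [2+2] cycloaddition of two ketenes to a cyclobutane-1,3-dione.

What do you have on the left? Two molecules, each with a carbon-carbon double bond running straight into a carbon-oxygen double bond. In `C[C:6](Cl)=[C:7]=O` that chain is C6, C7 and the oxygen on C7, and C6 carries a methyl group and a chlorine atom. In `CC(C)[CH:1]=[C:2]=O` the chain is C1, C2 and the oxygen on C2, and C1 carries an isopropyl group and a hydrogen atom.

Which atoms have to meet? You make C6-C2 and you make C7-C1. The new bond C6-C2 joins the substituted end of the chlorinated ketene to the carbonyl carbon of the other ketene, and the new bond C7-C1 joins them the other way round. And what is lost? C6-C7 drops to a single bond, and C1-C2 drops to a single bond; neither of them breaks.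

On the right you have one molecule, `CC(C)[C@H:1]1[C:7](=O)[C@@:6](C)(Cl)[C:2]1=O`, and its four-membered ring runs C1, C7, C6, C2. The drawing gives both C1 and C6 a defined configuration.

Throughout this class two molecules become one; geometries, harmonic frequencies and energies are all computed at B3LYP-D3(BJ)/def2-SVP in the gas phase; each reaction energy is the difference between the separate, relaxed molecules of the two sides: what the product side has, less what the reactant side has; free energies are for ideal gases at 298.15 K, each species at 1 atm.

In electronic energy the reaction energy is -36.1 kcal/mol, in free energy -19.2 kcal/mol: this step's correction comes to +16.9 kcal/mol.

The entropy term alone comes to +14.5 kcal/mol: the product is one molecule where two moved and turned freely, and that motion is now vibration; the remaining +2.4 kcal/mol of the correction comes from zero-point energy and thermal enthalpy.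

Over all 22,021 computed steps in which two molecules become one, whatever their class, none larger than 28 non-hydrogen atoms, the median of the corrections is +18.1 kcal/mol and four in five fall between +16.1 kcal/mol and +19.7 kcal/mol; for a step whose class is not counted, that gives: electronic reaction energy plus 18.1 kcal/mol, margin 2.0 kcal/mol. That margin comes from the classes counted, most of them cycloadditions, and does not hold for every class: many steps that join two molecules add only about 15 kcal/mol.

For the 52 steps counted in this class alone the correction has a median of +16.6 kcal/mol and spans +15.8 kcal/mol to +17.3 kcal/mol in four cases of five; the step told here stands inside that range.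

The finer rule puts the reaction energy in free energy of a further step of the class at its electronic reaction energy plus 16.6 kcal/mol, margin 0.8 kcal/mol, that range's farthest reach from its median; the margins told here describe the correction's spread, not the reaction energy's accuracy.

For this step the count of molecules alone leads to -18.0 kcal/mol, the calculation to -19.2 kcal/mol: a gap of 1.2 kcal/mol, inside the count's margin of 2.0 kcal/mol.

The class's rule yields -36.1 kcal/mol plus 16.6 kcal/mol, that is -19.5 kcal/mol, and leaves 0.3 kcal/mol to the computed -19.2 kcal/mol: inside the class's margin of 0.8 kcal/mol; the nearer estimate is the class's.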